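`CC[C:5](=O)[O:1]/[CH:4]=[N:7]/c1ccccc1Cl`

I start with the drawing. C5 is a carbonyl carbon with an ethyl group on it, and it is bonded to O1. O1 is bonded to C4, which carries one hydrogen and a double bond to N7. N7 carries a phenyl ring with a chlorine on the ring carbon next to the point of attachment. Here is the step: `CC[C:5](=O)[O:1]/[CH:4]=[N:7]/c1ccccc1Cl>>CC[C:5](=O)[N:7](c1ccccc1Cl)[CH:4]=[O:1]`.

The step drawn here, read from left to right, is a Mumm rearrangement.

I read off the changes. The acyl group leaves O1 and ends up on N7. N7-C5 forms and O1-C5 breaks. C4-O1 rises to a double bond. C4-N7 drops to a single bond. C4 ends up as a formyl carbon on N7.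

That gives me my questions. How high is the saddle point above the reactant? How much energy does the step release? And how far does each number differ from level to level?

I fix the structures now. The saddle point and the minima on both sides were optimised at B3LYP-D3(BJ)/def2-SVP in gas phase. Every other level is a single point on those structures.

I need a reference before any energy. What follows is electronic energy at B3LYP-D3(BJ)/def2-SVP in the gas phase, with each barrier counted from the reactant at its lowest located minimum, wherever nothing else is named. The calculation puts the saddle point at a barrier of 20.2 kcal/mol at B3LYP-D3(BJ)/def2-SVP in the gas phase, in electronic energy, above the reactant at its lowest located minimum. The whole step ends with a reaction energy of -15.6 kcal/mol at B3LYP-D3(BJ)/def2-SVP in the gas phase, in electronic energy, between the reactant and the product, each at its lowest located minimum.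

Now I go through the other levels, one at a time. I begin with the dispersion term switched off and the basis set unchanged: B3LYP/def2-SVP. What is the barrier here? I get a barrier of 23.9 kcal/mol at B3LYP/def2-SVP//B3LYP-D3(BJ)/def2-SVP in the gas phase, in electronic energy, above the reactant at its lowest located minimum. Beside it stands a reaction energy of -11.3 kcal/mol at B3LYP/def2-SVP//B3LYP-D3(BJ)/def2-SVP in the gas phase, in electronic energy, between the reactant and the product, each at its lowest located minimum. At B3LYP-D3(BJ)/def2-SVP, in electronic energy, the D3(BJ) dispersion term lowers the barrier, counted from the reactant at its lowest located minimum, by 3.7 kcal/mol.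

Next I keep the dispersion term and swap the basis set, which brings me to B3LYP-D3(BJ)/6-31G(d). I write down a barrier of 20.3 kcal/mol at B3LYP-D3(BJ)/6-31G(d)//B3LYP-D3(BJ)/def2-SVP in the gas phase, in electronic energy, above the reactant at its lowest located minimum. The reaction comes with a reaction energy of -13.6 kcal/mol at B3LYP-D3(BJ)/6-31G(d)//B3LYP-D3(BJ)/def2-SVP in the gas phase, in electronic energy, between the reactant and the product, each at its lowest located minimum. Set against B3LYP-D3(BJ)/def2-SVP, B3LYP-D3(BJ)/6-31G(d)//B3LYP-D3(BJ)/def2-SVP moves the barrier, counted from the reactant at its lowest located minimum, by 0.1 kcal/mol: the two values count as about the same; both barriers are in electronic energy in the gas phase.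

Now I return to the basis set I began with and change the functional: PBE0-D3(BJ)/def2-SVP. Here I note a barrier of 21.0 kcal/mol at PBE0-D3(BJ)/def2-SVP//B3LYP-D3(BJ)/def2-SVP in the gas phase, in electronic energy, above the reactant at its lowest located minimum. For the whole step I note a reaction energy of -16.0 kcal/mol at PBE0-D3(BJ)/def2-SVP//B3LYP-D3(BJ)/def2-SVP in the gas phase, in electronic energy, between the reactant and the product, each at its lowest located minimum. Set against B3LYP-D3(BJ)/def2-SVP, PBE0-D3(BJ)/def2-SVP//B3LYP-D3(BJ)/def2-SVP moves the barrier, counted from the reactant at its lowest located minimum, by 0.8 kcal/mol: the two values count as about the same; both barriers are in electronic energy in the gas phase.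

The basis set changes next. This single point yields a barrier of 21.0 kcal/mol at PBE0-D3(BJ)/def2-TZVP//B3LYP-D3(BJ)/def2-SVP in the gas phase, in electronic energy, above the reactant at its lowest located minimum. With it comes a reaction energy of -13.4 kcal/mol at PBE0-D3(BJ)/def2-TZVP//B3LYP-D3(BJ)/def2-SVP in the gas phase, in electronic energy, between the reactant and the product, each at its lowest located minimum. Set against B3LYP-D3(BJ)/def2-SVP, PBE0-D3(BJ)/def2-TZVP//B3LYP-D3(BJ)/def2-SVP moves the barrier, counted from the reactant at its lowest located minimum, by 0.8 kcal/mol: the two values count as about the same; both barriers are in electronic energy in the gas phase.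

One level remains, ωB97M-V/def2-TZVP. I take its two numbers in turn. The saddle point stands at a barrier of 23.0 kcal/mol at ωB97M-V/def2-TZVP//B3LYP-D3(BJ)/def2-SVP in the gas phase, in electronic energy, above the reactant at its lowest located minimum. The step closes with a reaction energy of -13.5 kcal/mol at ωB97M-V/def2-TZVP//B3LYP-D3(BJ)/def2-SVP in the gas phase, in electronic energy, between the reactant and the product, each at its lowest located minimum. Set against B3LYP-D3(BJ)/def2-SVP, ωB97M-V/def2-TZVP//B3LYP-D3(BJ)/def2-SVP raises the barrier, counted from the reactant at its lowest located minimum, by 2.8 kcal/mol; both barriers are in electronic energy in the gas phase.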